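At the reactant end of the path stands a single molecule, `C=[C:1](O)[CH2:3][NH:6][OH:5]`. C1 is the inner carbon of an enol unit: it carries a hydroxyl group, a double bond to a terminal methylene group, and a single bond to the methylene carbon C3. C3 is bonded to the nitrogen N6, N6 to the oxygen O5, and O5 bears the hydrogen H5. The products as drawn are `[O-:5][NH+:6]=[CH2:3]` and `C=[CH:1]O`, so one molecule becomes two.

Comparison of the two sides gives the list of changes. C3-C1 breaks. O5-H5 breaks. C1-H5 forms, which places the hydrogen on the carbon that gives up its link to C3. C3-N6, drawn single in the reactant, rises to a double bond in the fragment that holds the nitrogen and the oxygen. The reacting atoms C1, C3, N6, O5 and H5 form a ring of five atoms in the transition state.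

The drawn structures leave several matters open. Where do the atoms stand, and what is the energy, at the start of the stretch in which the bonds change? Where on that stretch does the transition state lie? How high is it? Do the new bond to hydrogen and the cleavage of the carbon-carbon bond proceed together or one after the other? Does the path pass through more than one stage?

Two conventions are needed for the discussion. On energies, what follows is electronic energy at B3LYP-D3(BJ)/def2-SVP in the gas phase wherever nothing else is named, with each barrier counted from the minimum at the reactant end of the path. On bonding, the bond orders are of Wiberg's kind, in the IAO basis.

The place to start is the five-membered arrangement itself, with attention to the distance between H5 and C1 and to the link between the two carbons. The calculation gives that at 1% of the stretch of the path in which the bonds change the electronic energy at B3LYP-D3(BJ)/def2-SVP in the gas phase is 13.5 kcal/mol above the minimum at the reactant end of the path, with C1-H5 at 1.99 Å (bond order 0.05), C3-C1 at 1.64 Å (0.92), O5-H5 at 0.99 Å (0.82).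

The next matter is the position of the saddle point on the stretch. According to the calculation, the transition state comes at 42% of the stretch of the path in which the bonds change, and judged by how far the bond changes have come, the transition state is central. For its height the calculation gives a barrier of 50.5 kcal/mol in electronic energy above the minimum at the reactant end of the path at B3LYP-D3(BJ)/def2-SVP in the gas phase. A single-point evaluation on the same geometry gives a barrier of 57.9 kcal/mol in electronic energy above the minimum at the reactant end of the path at ωB97M-V/def2-TZVP//B3LYP-D3(BJ)/def2-SVP in the gas phase.

Beyond the saddle point the same three contacts are worth a second look, now with the question of what remains between the two fragments. The calculation gives that at 74% of the stretch of the path in which the bonds change the electronic energy at B3LYP-D3(BJ)/def2-SVP in the gas phase is 36.0 kcal/mol above the minimum at the reactant end of the path, with C1-H5 at 1.11 Å (bond order 0.84), C3-C1 at 2.28 Å (0.15), O5-H5 at 1.70 Å (0.10).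

As to the number of stages, the path runs in one stage. There remains the question of sequence for the bond to hydrogen at C1 and the carbon-carbon bond, and here the calculation finds that along the path C1-H5 and C3-C1 change together.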